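`Cl[B:9](Cl)[CH2:2]/[CH:5]=[CH:4]/c1ccco1>>Cl[B:9](Cl)[C@@H:4](c1ccco1)[CH:5]=[CH2:2]`

`N#CC/[CH:4]=[CH:5]/[CH2:2][B:9](Cl)Cl>>N#CC[C@H:4]([CH:5]=[CH2:2])[B:9](Cl)Cl`

As drawn, from left to right, either reaction is a 1,3-borotropic shift of an allylboron compound.

The single change between the two structures is the group on C4: a 2-furyl ring in the 2-furyl member, a cyanomethyl group in the cyanomethyl member. The furan ring has five atoms, four carbons and one oxygen, and it is attached through the carbon next to its oxygen. The cyanomethyl group is a methylene carbon that carries a cyano group, which places the cyano group one carbon away from C4.

The rest of each reactant is common to the two members. Boron B9 carries two chlorines and is bonded to the methylene carbon C2. C2 is bonded to C5, and C5 is double-bonded to C4.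

In both members the bond B9-C4 forms and the bond B9-C2 breaks. C2-C5 rises to a double bond, and C5-C4 drops to a single bond. Boron ends up at the opposite end of the three-carbon chain. The changed group therefore sits directly on a reacting atom, the carbon that gains the bond to boron.

Each product has a terminal double bond between C5 and C2. Its C4 carries hydrogen, B9, C5 and the changed group, and is a stereocentre.

At 1.0 kcal/mol or less a gap counts as too close to call; both media use one set of geometries, optimised in the gas phase; for either member a barrier is the height above the reactant at its lowest located minimum; the barriers are given in electronic energy, all of them at B3LYP-D3(BJ)/def2-SVP.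

In the gas phase the calculation gives 27.8 kcal/mol for the 2-furyl member and 24.7 kcal/mol for the cyanomethyl member: the two lie 3.1 kcal/mol apart, and the cyanomethyl member has the lower barrier.

The barriers in a conductor-like polarizable continuum model of acetonitrile are 25.2 kcal/mol for the 2-furyl member and 22.1 kcal/mol for the cyanomethyl member, a gap of 3.1 kcal/mol with the cyanomethyl member as the lower.

Set against the gas phase, the conductor-like model of acetonitrile moves the 2-furyl member's barrier by -2.6 kcal/mol and the cyanomethyl member's by -2.6 kcal/mol: taken as the cyanomethyl member's barrier less the 2-furyl member's, the gap is -3.1 kcal/mol before the change and after, the same to the tenth.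

Among 130 counted pairs that 95 reactions of the class form, a single barrier moves by a median of 2.6 kcal/mol, the gap of a pair by a median of 0.3 kcal/mol, signs left aside; eight of ten gaps stay within 0.5 kcal/mol; counted over the 88 pairs whose gap is called in the gas phase: the same order in the conductor-like model of acetonitrile in 82, the other order in none, too close to call in 6; this pair is among those counted.

Turning to a further pair of the class, the gap in the conductor-like model of acetonitrile is usually found within 0.5 kcal/mol of the gap in the gas phase; a single barrier is another matter: its median move, 2.6 kcal/mol, is at least twice the gap's, 0.3 kcal/mol; these numbers are on the change of medium alone, not on how true the continuum model is.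

Here the gap moves by 0.0 kcal/mol, which is within the allowance of 0.5 kcal/mol; the pair's order holds: the cyanomethyl member has the lower barrier in the gas phase and in the conductor-like model of acetonitrile.

How often such an estimate holds was counted on some computed cases of the class; for further cases it may hold less often.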